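Reading the bonds off `CCOC(=O)[N-:8]/[N+:9](C)=[N:6]/C.C[C:7]#[CH:3]>>CCOC(=O)[N:8]1[N:9](C)[N:6](C)[CH:3]=[C:7]1C`, there are two to make, N6-C3 and N8-C7, and none to break outright. The step drawn here, read from left to right, is a 1,3-dipolar cycloaddition of an azimine to an alkyne.

Start with the azimine, `CCOC(=O)[N-:8]/[N+:9](C)=[N:6]/C`. It is a chain of three nitrogens, N8, N9 and N6. N8 is the end with the formal minus charge, and it bears the ethyl ester group through the carbonyl carbon. N9 is the middle nitrogen, with the formal plus charge and a methyl group of its own. N6 is the other end of the chain, double-bonded to N9 and bearing a methyl group as well. Each of the three nitrogens therefore has a substituent on it.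

The alkyne is propyne, `C[C:7]#[CH:3]`. C3 is its terminal carbon, with one hydrogen on it. C7 is the inner carbon, and it bears the methyl group.

Now join the ends. N6 bonds to C3, the carbon with the hydrogen, and N8 bonds to C7, the carbon with the methyl group. That gives `CCOC(=O)[N:8]1[N:9](C)[N:6](C)[CH:3]=[C:7]1C`, a ring of five atoms as drawn: N8, N9, N6, C3 and C7. The product is drawn with no formal charges. N6-N9 drops to a single bond. C3-C7 drops to a double bond, and that double bond is the one left in the ring. N8 and N9 are drawn joined by a single bond on both sides of the arrow.

For anyone checking the substituents, the ring keeps all of them where they started. The ester group is on N8, methyl groups are on N9, N6 and C7, and the hydrogen is on C3. In the product, then, the nitrogen with the ester group is bonded to the carbon with the methyl group, and the methyl-bearing N6 is bonded to the carbon with the hydrogen. The ethyl group of the ester comes through the step as drawn, untouched.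

Between the two ends the path passes over a saddle point, and there the reacting atoms N6, C3, C7, N8 and N9 form a ring of five atoms.

Energies are electronic, at B3LYP-D3(BJ)/def2-SVP in the gas phase, counted from the complex of the two partners; how far a bond has come means the share made of its change in Wiberg bond order between the path's two ends. The step has a barrier of 15.3 kcal/mol and a reaction energy of -47.5 kcal/mol. The saddle point in numbers: N6-C3 2.08 Å (bond order 0.36) and N8-C7 2.28 Å (bond order 0.26). On the mean the two forming bonds have come 30% of their way at the saddle point; the 359 steps of its class computed alike show a median of 30%, eight of ten between 28% and 32%: this step lies inside that span. These steps split at their median reaction energy, -50.3 kcal/mol: the more downhill half has its saddle points at a median of 29%, the other half at 30%: within a point of each other: in this class the two halves do not part; this step is of the less downhill half. Beside two other classes computed alike, from the most downhill on, each with its median reaction energy and the median of how far the bonds have come at its saddle points: this step's own class, 359 steps: -50.3 kcal/mol, 30%; 97 steps of the kind a [3,3]-sigmatropic rearrangement of an allylic imidate to an amide (the Overman type): -19.2 kcal/mol, 45%; 135 steps of the kind a 1,3-borotropic shift of an allylboron compound: +4.5 kcal/mol, 54%. A next step of this step's class has 2 points to allow for around the class's median: eight of ten or more of its steps keep within that.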